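The bonds to be broken in `FC(F)(F)[C:3]1=[C:4](c2cccc(Cl)c2)[CH2:5][N:9]=[N:1][CH2:6]1>>FC(F)(F)[C:3]([C:4](c1cccc(Cl)c1)=[CH2:5])=[CH2:6].[N:9]#[N:1]` are C5-N9 and C6-N1, and the bonds to be made are the new pi bonds in C5-C4, C3-C6 and N1-N9. As drawn, from left to right, this step is a retro-Diels-Alder loss of dinitrogen from a 3,6-dihydropyridazine to a diene. The reactant is a six-membered ring whose atoms run C3, C4, C5, N9, N1, C6 and back to C3. It holds two double bonds: C4-C3 between carbons and N1-N9 between the two nitrogens. C3 carries the trifluoromethyl group, and C4 carries a phenyl ring with chlorine at a meta position. C5 and C6 are methylene carbons with two hydrogens each: C5 links C4 to N9, and C6 links C3 to N1. N1 and N9 bear no substituent beyond the ring bonds. On one side of the ring, C5-N9 breaks and C5-C4 rises to a double bond. On the other side, C6-N1 breaks and C3-C6 rises to a double bond. Between them, C4-C3 drops to a single bond. N1-N9 rises to a triple bond, and the two nitrogens depart as `N#N`. No hydrogen changes its carbon in this step, and neither substituent leaves its ring carbon. What remains is the open-chain diene `[CH2:5]=[C:4]([C:3](=[CH2:6])C(F)(F)F)c1cccc(Cl)c1`, with new double bonds at both methylene ends, the trifluoromethyl group on C3 and the aryl group on C4. Both barriers are electronic energies in the gas phase, counted from the reactant at its lowest located minimum, on geometries from B3LYP-D3(BJ)/def2-SVP. The barrier of this step: 10.6 kcal/mol at B3LYP-D3(BJ)/def2-SVP; 12.9 kcal/mol at ωB97M-V/def2-TZVP; the move, +2.3 kcal/mol. That move has a median of +3.3 kcal/mol in its class (326 steps computed alike) and runs from +2.5 kcal/mol to +4.4 kcal/mol in eight of ten: this step lies under the lower end of that span. A next step of this class computed alike: its barrier at B3LYP-D3(BJ)/def2-SVP plus the class's median, give or take 1.1 kcal/mol, is what to expect at ωB97M-V/def2-TZVP: it held in eight of ten or more of these steps. Held against this step: the sum, 13.9 kcal/mol, lies 1.0 kcal/mol from the barrier at ωB97M-V/def2-TZVP, 12.9 kcal/mol: inside the allowance.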